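`CC[CH:7]=[N+:6]=[N-:4].CC(C)[C:2]#[CH:8]>>CC[C@H:7]1[N:6]=[N:4][CH:8]=[C:2]1C(C)C`

`CC[CH:7]=[N+:6]=[N-:4].C[C:2]#[CH:8]>>CC[C@@H:7]1[N:6]=[N:4][CH:8]=[C:2]1C`

One class holds both reactions shown: taken from left to right as drawn, either one is a 1,3-dipolar cycloaddition of a diazo compound to an alkyne.

One group separates the two structures: the substituent on C2 of the alkyne is an isopropyl group in the isopropyl member and a methyl group in the methyl member. The left-hand side of each member holds two separate molecules: the diazo compound, with its chain of C7, N6 and N4 and an ethyl group on C7, and the alkyne, with a triple bond between C2 and C8 and a hydrogen on C8. The right-hand side holds one molecule, a five-membered ring of C7, N6, N4, C8 and C2. The new bonds are the same in both members. C7-C2 forms, joining the diazo carbon to the substituted alkyne carbon. N4-C8 forms, joining the end nitrogen to the other alkyne carbon. C7-N6 drops to a single bond, and C2-C8 drops to a double bond. The formal charges on N6 and N4 are gone. The changed group stands directly on an atom whose bonds change: on the left-hand side on C2 of the triple bond, on the right-hand side on C2 of the ring, bonded to C7 and C8.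

Structures are not part of the comparison: reactants and products are those optimised at B3LYP-D3(BJ)/def2-SVP for both levels; two reaction energies within 1.0 kcal/mol of each other are too close to call; otherwise the more negative one is named as the lower; what is compared throughout is the electronic reaction energy in the gas phase; a reaction energy is, for both members, the difference between the separate, relaxed molecules of the two sides, left-hand side subtracted from right-hand side.

At B3LYP-D3(BJ)/def2-SVP the isopropyl member shows a reaction energy of -56.9 kcal/mol, the methyl member one of -55.8 kcal/mol: a difference of 1.1 kcal/mol, and the isopropyl member lies lower.

The isopropyl member's reaction energy at ωB97M-V/def2-TZVP amounts to -59.1 kcal/mol, the methyl member's to -58.1 kcal/mol, 1.0 kcal/mol from each other: no lower member is named.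

On paper, the methyl member's reaction forwards and the isopropyl member's backwards add up to an exchange, whose energy is the methyl member's reaction energy less the isopropyl member's.

Putting ωB97M-V/def2-TZVP in place of B3LYP-D3(BJ)/def2-SVP shifts the isopropyl member's reaction energy by -2.2 kcal/mol and the methyl member's by -2.3 kcal/mol: the difference goes from +1.1 kcal/mol to +1.0 kcal/mol, a change of 0.1 kcal/mol.

From 491 reactions of this class 566 pairs were formed and counted: the median shift of a reaction energy is 2.5 kcal/mol in size, the median change of a difference 0.5 kcal/mol; eight in ten differences change by 1.4 kcal/mol or less; ranking is possible at B3LYP-D3(BJ)/def2-SVP for 448 pairs: at ωB97M-V/def2-TZVP the ranking comes out the same in 405, opposite in 11, too close to call in 32; this pair was itself counted for the class.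

On a further pair from this class, take the difference at ωB97M-V/def2-TZVP to be its value at B3LYP-D3(BJ)/def2-SVP: within 1.4 kcal/mol of that value eight times out of ten; of the 448 ranked pairs the ranking survives in 405; for a single reaction energy the median shift is 2.5 kcal/mol: at least twice a difference's 0.5 kcal/mol; the accuracy of either level is not what these counts test.

Carried over unchanged, this pair's difference would be off by 0.1 kcal/mol, within the 1.4 kcal/mol allowed; the isopropyl member lies lower at B3LYP-D3(BJ)/def2-SVP, while at ωB97M-V/def2-TZVP no lower member can be named.

How often such an estimate holds was counted on some computed cases of the class; for further cases it may hold less often.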